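In `CC(O)(O)[CH:4](C)[N+:1]#[C-:3]>>CC(O)(O)[CH:4](C)[C:3]#[N:1]`, two bonds change: C4-C3 forms and C4-N1 breaks. The two bonds share the atom C4. Sorted by what happens to the bonds, this step stands with steps that start from one molecule, from a public data set, recomputed alike, in which likewise a carbon-carbon bond forms and a carbon-nitrogen bond breaks. For the class it counts which bonds change and which of them share an atom, nothing else in the molecule; no member has more than 10 non-hydrogen atoms. The reactant is an open-chain isocyanide. Its isocyano group is attached to C4 through N1, and N1 is joined by a triple bond to the terminal atom C3. As drawn, N1 carries a formal positive charge and C3 a formal negative charge. C3 bears no other atom. Besides N1, C4 bears one hydrogen, a methyl group and a neighbouring carbon, and these four substituents are all different. That neighbouring carbon carries two hydroxyl groups and a second methyl group. The product is a nitrile and an isomer of the reactant. New in it is the C4-C3 bond: C4 now bears a cyano group through C3, N1 is the terminal atom, and the formal charges are gone. Geometries from B3LYP-D3(BJ)/def2-SVP; on them electronic energies in the gas phase, barriers from the minimum at the reactant end of the path. -0.2 kcal/mol: by so much this step's barrier moves from B3LYP/def2-SVP, 43.1 kcal/mol, to B3LYP-D3(BJ)/def2-SVP, 42.9 kcal/mol. Over 155 steps of the class, computed alike, that change has a median of +0.3 kcal/mol; its middle eight tenths run from -0.3 kcal/mol to +0.8 kcal/mol: this step lies inside that span. In the median the class hardly moves, by +0.3 kcal/mol: what matters is the allowance; for a next step computed alike expect the barrier at B3LYP-D3(BJ)/def2-SVP within 0.6 kcal/mol of its barrier at B3LYP/def2-SVP plus the class's median: of the steps counted, eight of ten or more bear that out. With nothing added this step's barriers at B3LYP/def2-SVP and at B3LYP-D3(BJ)/def2-SVP lie 0.2 kcal/mol apart; the sum with the median, 43.4 kcal/mol, is 0.5 kcal/mol off, within the allowance; on this step the median added makes the miss larger, not smaller. This step belongs to the 155 steps counted.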